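Which bonds have to be made and broken in `C/[C:6](N)=[N:8]/[CH:3]=[CH:2]\C>>C[C:6]1(N)[N:8]=[CH:3][CH:2]1C`, and how far does the computed barrier of this step depend on the way it is calculated?

In this step, as in every member of its class, a carbon-carbon bond forms, a carbon-nitrogen single bond becomes a double bond, a carbon-carbon double bond becomes a single bond and a carbon-nitrogen double bond becomes a single bond; the members are steps that start from one molecule, all from a public data set and recomputed here. Membership goes by the changing bonds and by which of them share an atom, not by what else the molecule bears; the largest member has 10 non-hydrogen atoms.

The reactant is an open chain, and its four reacting atoms stand in a row: C2, C3, N8, C6. C2 and C3 are joined by a carbon-carbon double bond, C3 and N8 by a single bond, and N8 and C6 by a carbon-nitrogen double bond. C2 carries a methyl group and one hydrogen, and C3 carries one hydrogen. N8 carries nothing beyond its two neighbours in the chain. C6 carries a methyl group and an amino group, and with N8 these make up an amidine. The two ends of the row meet: C6-C2 forms. C3-C2 drops to a single bond, C3-N8 rises to a double bond, and C6-N8 drops to a single bond. The product is a four-membered ring of three carbons and one nitrogen. C6 is now a ring carbon with four single bonds, to its methyl group, its amino group, N8 and C2. C2 also has four single bonds, and the one double bond of the ring joins C3 to N8.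

The geometries come from B3LYP-D3(BJ)/def2-SVP; the barriers, electronic energies in the gas phase, count from the minimum at the reactant end of the path. +0.5 kcal/mol: by so much this step's barrier moves from B3LYP-D3(BJ)/def2-SVP, 56.9 kcal/mol, to ωB97M-V/def2-TZVP, 57.4 kcal/mol. Its class, 289 steps computed alike, has a median of -0.8 kcal/mol for that change, with eight of ten from -3.4 kcal/mol to +0.7 kcal/mol: this step lies inside that span. A median move of -0.8 kcal/mol is less than the scatter around it: the allowance counts for more than the median; the barrier at ωB97M-V/def2-TZVP of a next step computed alike is estimated by its barrier at B3LYP-D3(BJ)/def2-SVP with the class's median added, give or take 2.6 kcal/mol: of the steps counted, eight of ten or more bear that out. Two distances for this step: 0.5 kcal/mol between its barriers at B3LYP-D3(BJ)/def2-SVP and at ωB97M-V/def2-TZVP as they stand, 1.3 kcal/mol once the median is added (56.1 kcal/mol): the latter is within the allowance; here the barrier at B3LYP-D3(BJ)/def2-SVP taken as it is lies nearer than the sum. This step belongs to the 289 steps counted.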